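`CO[C:2]([O:3][C@@H:6](CC(C)C)[CH:8]=[CH2:7])=[CH2:9]`

Let us begin with what sits on the reacting atoms. A methoxy group sits on C2, next to O3 and the methylene end C9, and an isobutyl group sits on C6, next to the vinyl carbons C8 and C7. We write the step out as `CO[C:2]([O:3][C@@H:6](CC(C)C)[CH:8]=[CH2:7])=[CH2:9]>>CO[C:2](=[O:3])[CH2:9][CH2:7]/[CH:8]=[CH:6]\CC(C)C`.

As drawn, from left to right, this step is a Claisen-type [3,3]-sigmatropic rearrangement of an allyl vinyl or allyl aryl ether, sulfide or amine.

C9-C7 forms and O3-C6 breaks, while C2-O3 and C6-C8 rise to double bonds and C2-C9 and C8-C7 drop to single bonds. The six atoms C9, C2, O3, C6, C8 and C7 make up the ring of the transition state, and its shape is a boat.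

From these structures one would expect the methoxy group to make the ketene acetal electron rich and the bond to C6 easier to loosen. The barrier should then lie below that of a plain allyl vinyl ether. The forecaster reasoned that eclipsing and a flagpole-like contact should put the boat above the chair. The forecaster argued that a strong ester carbonyl and a new carbon-carbon single bond should outweigh what is lost. It expected the cis alkene to cost some stability against the trans isomer, with the step still running downhill.

Now we need a common footing for the energies. Unless something else is named, an energy here is an electronic energy at ωB97M-V/def2-TZVP on geometries from B3LYP-D3(BJ)/def2-SVP in the gas phase, and a barrier is counted from the reactant at its lowest located minimum.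

The climb to the saddle point appears in the calculation as a barrier in electronic energy above the reactant at its lowest located minimum at ωB97M-V/def2-TZVP//B3LYP-D3(BJ)/def2-SVP in the gas phase that comes to 27.9 kcal/mol. The blind forecast of 30.0 kcal/mol for the barrier in electronic energy above the reactant at its lowest located minimum at ωB97M-V/def2-TZVP//B3LYP-D3(BJ)/def2-SVP in the gas phase was 2.1 kcal/mol too high.

We now walk through the kinds of energy, starting from that bare electronic figure. Zero-point energy brings us to a barrier in electronic energy with zero-point energy above the reactant at its lowest located minimum at ωB97M-V/def2-TZVP//B3LYP-D3(BJ)/def2-SVP in the gas phase that comes to 26.4 kcal/mol. Enthalpy gives us a barrier in enthalpy above the reactant at its lowest located minimum at ωB97M-V/def2-TZVP//B3LYP-D3(BJ)/def2-SVP in the gas phase that comes to 26.3 kcal/mol. Free energy comes next, with a barrier in free energy (harmonic, 1 atm) above the reactant at its lowest located minimum at ωB97M-V/def2-TZVP//B3LYP-D3(BJ)/def2-SVP in the gas phase that comes to 27.1 kcal/mol.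

In the treatment of low modes after Grimme, each vibration's entropy lies between that of a harmonic oscillator and that of a free rotor, the softer vibrations sitting closer to the rotor, while zero-point energy and enthalpy stay harmonic. With that treatment we write a barrier in free energy (low modes after Grimme, 1 atm) above the reactant at its lowest located minimum at ωB97M-V/def2-TZVP//B3LYP-D3(BJ)/def2-SVP in the gas phase that comes to 26.8 kcal/mol. The standard state is the last thing on our list, and there we have a barrier in free energy (harmonic, 1 M) above the reactant at its lowest located minimum at ωB97M-V/def2-TZVP//B3LYP-D3(BJ)/def2-SVP in the gas phase that comes to 27.1 kcal/mol and a barrier in free energy (low modes after Grimme, 1 M) above the reactant at its lowest located minimum at ωB97M-V/def2-TZVP//B3LYP-D3(BJ)/def2-SVP in the gas phase that comes to 26.8 kcal/mol.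

Next we keep the geometries and vary the method. With the saddle point and the minima on both sides kept as optimised at B3LYP-D3(BJ)/def2-SVP, the barrier in electronic energy above the reactant at its lowest located minimum in the gas phase comes to 22.4 kcal/mol at B3LYP-D3(BJ)/def2-SVP, 20.4 kcal/mol at B3LYP-D3(BJ)/6-31G(d), 23.9 kcal/mol at PBE0-D3(BJ)/def2-TZVP, 26.5 kcal/mol at ωB97X-D/6-311+G(d,p) and 27.9 kcal/mol at ωB97M-V/def2-TZVP. Let us take the shifts one at a time. Going from B3LYP-D3(BJ)/def2-SVP to B3LYP-D3(BJ)/6-31G(d)//B3LYP-D3(BJ)/def2-SVP, in electronic energy in the gas phase, lowers the barrier, counted from the reactant at its lowest located minimum, by 2.0 kcal/mol. Going from B3LYP-D3(BJ)/def2-SVP to PBE0-D3(BJ)/def2-TZVP//B3LYP-D3(BJ)/def2-SVP, in electronic energy in the gas phase, raises the barrier, counted from the reactant at its lowest located minimum, by 1.5 kcal/mol. Going from B3LYP-D3(BJ)/def2-SVP to ωB97X-D/6-311+G(d,p)//B3LYP-D3(BJ)/def2-SVP, in electronic energy in the gas phase, raises the barrier, counted from the reactant at its lowest located minimum, by 4.1 kcal/mol.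

That leaves the question of where the step leads. We note a reaction energy in electronic energy between the minima at the two ends of the path at B3LYP-D3(BJ)/def2-SVP in the gas phase that comes to -42.4 kcal/mol. The path has a reaction energy in electronic energy between the minima at the two ends of the path at ωB97M-V/def2-TZVP//B3LYP-D3(BJ)/def2-SVP in the gas phase that comes to -42.8 kcal/mol. The two sides show a reaction energy in electronic energy between the separate, relaxed molecules of the two sides at ωB97M-V/def2-TZVP//B3LYP-D3(BJ)/def2-SVP in the gas phase that comes to -34.8 kcal/mol. The blind forecast of -27.0 kcal/mol for the reaction energy in electronic energy between the separate, relaxed molecules of the two sides at ωB97M-V/def2-TZVP//B3LYP-D3(BJ)/def2-SVP in the gas phase was 7.8 kcal/mol too high.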